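The question is which bonds change in the step `C[C:3](C)=[C:9]=O.COC[C:1]#[CH:6]>>COC[C:1]1=[CH:6][C:9](=O)[C:3]1(C)C` and what barrier it carries.

Two bonds have to be made, C3-C1 and C9-C6, and none has to be broken outright. What the reacting atoms give up is bond order: C3-C9 drops to a single bond and C6-C1 drops to a double bond.

Start with the structures. The ketene `C[C:3](C)=[C:9]=O` has a chain of two double bonds: C9 is joined to its oxygen by one and to C3 by the other, and C3 bears two methyl groups. C9 has two neighbours and C3 has three. The alkyne `[CH:6]#[C:1]COC` has a triple bond between C1 and C6. C6 is the terminal carbon and bears one hydrogen, while C1 bears the methoxymethyl side chain. Each of these two carbons has two neighbours.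

The labels fix the orientation of the partners. The carbonyl carbon C9 joins the terminal carbon C6, and C3, with its two methyl groups, joins C1, the carbon with the side chain. The drawn product `COC[C:1]1=[CH:6][C:9](=O)[C:3]1(C)C` has a four-membered ring that runs from C1 to C6, on to C9, on to C3 and back to C1. Each of the four carbons has gained one neighbour. C3 now has four carbon neighbours: its two methyl groups, C9 and C1. C9 remains a carbonyl carbon, C6 keeps its hydrogen, and the side chain stays on C1 with its ether oxygen untouched. The ring holds one double bond, between C1 and C6.

Each number in a solvent rests on single points at the gas-phase geometries, in electronic energy at B3LYP-D3(BJ)/def2-SVP, and is set against the gas phase; the barrier is counted from the complex of the two partners; up to 0.5 kcal/mol counts as about the same.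

For the passage from the two partners to this ring, the calculation finds a barrier of 22.9 kcal/mol in the gas phase.

The conductor-like model lowers the barrier by 2.2 kcal/mol in acetonitrile and lowers it by 1.1 kcal/mol in toluene.

SMD lowers the barrier by 2.7 kcal/mol in acetonitrile and lowers it by 1.9 kcal/mol in toluene.

Between the conductor-like model and SMD the barrier differs most for toluene: by 0.8 kcal/mol, SMD's being the lower.

By charge is meant the IAO charge.

The labelled atoms are C3 and C9 of the ketene and C1 and C6 of the alkyne, the four carbons at which C3-C1 and C9-C6 form, C3-C9 drops to a single bond and C6-C1 drops to a double bond.

The labelled atoms bear 0.23 e less charge, whatever its sign, at the transition state than at the reactant end of the path.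

In every 100 steps computed alike whose labelled atoms bear over 0.10 e less charge, signs aside, at the transition state, acetonitrile in the conductor-like model lowers the barrier in 31, raises it in 34 and leaves it about the same in 35: this step belongs to the 31 with the lower barrier; in SMD acetonitrile lowers this step's barrier.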